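`C[SiH:6](C)[CH2:1][C:7](c1ccccc1)=[O:4]>>C[SiH:6](C)[O:4][C:7](c1ccccc1)=[CH2:1]`

`C[SiH:6](C)[CH2:1][C:7](c1ccc(C=O)cc1)=[O:4]>>C[SiH:6](C)[O:4][C:7](c1ccc(C=O)cc1)=[CH2:1]`

The pair shown is made of two reactions of a single class: from left to right as drawn, a 1,3-shift of a silyl group from carbon to oxygen each time.

The hydrogen member and the formyl member share one core: a dimethylsilyl group with its silicon Si6, a methylene carbon C1, and a carbonyl carbon C7 attached to a benzene ring. On the left-hand side of each reaction stands a ketone, with Si6 on C1, and with O4 as the carbonyl oxygen on C7. On the right-hand side of each stands a silyl enol ether, with Si6 on O4 and with C1 as a terminal methylene carbon. The right-hand side has the new Si6-O4 bond, and Si6-C1 is gone. C1-C7 rises to a double bond. C7-O4 drops to a single bond. The two members differ at one place, the ring carbon opposite the one that carries C7. In the hydrogen member that ring carbon bears a hydrogen atom; in the formyl member it bears a formyl group, on the left-hand side and on the right-hand side alike. This group stands on none of the atoms whose bonds change and next to none of them: the benzene ring lies between it and C7.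

A difference of 1.0 kcal/mol or less is too close to call; above that, the lower reaction energy is the more negative or less positive one; reactants and products keep their gas-phase structures, and the solvent model is applied to these in a single-point calculation; the level B3LYP-D3(BJ)/def2-SVP and electronic energy are common to the four reaction energies; a reaction energy is, for both members, the difference between the reactant and the product, each at its lowest located minimum, left-hand side subtracted from right-hand side.

The hydrogen member's reaction energy in the gas phase amounts to -5.8 kcal/mol, the formyl member's to -7.6 kcal/mol: a difference of 1.8 kcal/mol, and the formyl member lies lower.

In a conductor-like polarizable continuum model of acetonitrile the hydrogen member shows a reaction energy of -4.1 kcal/mol, the formyl member one of -5.9 kcal/mol; the two differ by 1.8 kcal/mol, with the formyl member the lower.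

The difference, the formyl member's reaction energy less the hydrogen member's, is what a formal exchange would cost or give: the formyl member's reaction forwards together with the hydrogen member's backwards.

The hydrogen member's reaction energy shifts by +1.7 kcal/mol between the gas phase and the conductor-like model of acetonitrile; the formyl member's shifts by +1.7 kcal/mol: the difference stays at -1.8 kcal/mol, the same to the tenth.

Within the class (196 counted pairs from 185 reactions), a pair's difference changes by a median of 0.4 kcal/mol, against 1.9 kcal/mol for a reaction energy alone, both as sizes; in eight pairs out of ten the change is 0.7 kcal/mol or less; of 145 pairs with a lower member in the gas phase, that member is still the lower in the conductor-like model of acetonitrile in 135, the other one in none, and the call is too close in 10; this pair is part of that count.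

If a further pair from the class is to be judged, the difference in the conductor-like model of acetonitrile can be put equal to the one in the gas phase, a rule that is off by 0.7 kcal/mol or less eight times out of ten; the lower member stays the lower in 135 of 145 pairs that can be ranked; one reaction energy alone shifts by 1.9 kcal/mol in the median, at least double the 0.4 kcal/mol of a difference; what is measured is the change of medium, not the error of the continuum model.

The rule holds exactly here: the difference is the same to the tenth at both settings; the ranking is the same both times: the formyl member lies lower in the gas phase and in the conductor-like model of acetonitrile.

How often such an estimate holds was counted on some computed cases of the class; for further cases it may hold less often.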